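`C[Si](C)(C)O[C:3]1=[CH:1][S:6][C@H:2]1C`

What does one change of substituent do to the opening of a four-membered ring that holds sulfur? The single change is the group on C3: trimethylsiloxy in one member, 4-methoxyphenyl in the other. With atom labels, the reactants are `C[Si](C)(C)O[C:3]1=[CH:1][S:6][C@H:2]1C` and `COc1ccc([C:3]2=[CH:1][S:6][C@@H:2]2C)cc1`, and everything else in them is identical apart from the configuration drawn at C2, which is arbitrary because enantiomers open alike. In each, the ring consists of S6, C1, C3 and C2, with a double bond between C1 and C3 and a methyl group on C2.

Drawn in full, the trimethylsiloxy member reacts as `C[Si](C)(C)O[C:3]1=[CH:1][S:6][C@H:2]1C>>C[Si](C)(C)O/[C:3](=[CH:2]\C)[CH:1]=[S:6]` and the 4-methoxyphenyl member as `COc1ccc([C:3]2=[CH:1][S:6][C@@H:2]2C)cc1>>COc1ccc(/[C:3]([CH:1]=[S:6])=[CH:2]\C)cc1`. S6-C2 breaks. In the same step, S6-C1 rises to a double bond, C3-C2 rises to a double bond, and C1-C3 drops to a single bond. The product of each is an open chain in which C3 keeps the varied group. The varied group stands next to C2, the atom that loses a bond to sulfur, and C3 is the meeting point of C1-C3 and C3-C2.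

How high is the barrier with each group, and what does the saddle point of each member look like? Energies are given in electronic energy at ωB97M-V/def2-TZVP//B3LYP-D3(BJ)/def2-SVP in the gas phase and a barrier is counted from the reactant at its lowest located minimum, unless something else is named. For the barrier itself, the calculation finds that from the 4-methoxyphenyl member to the trimethylsiloxy member the barrier in electronic energy above the reactant at its lowest located minimum at ωB97M-V/def2-TZVP//B3LYP-D3(BJ)/def2-SVP in the gas phase goes up by 1.4 kcal/mol, from 27.7 kcal/mol to 29.1 kcal/mol.

Now the two transition states. Charges are IAO charges and bond orders are Wiberg bond orders in the IAO basis, at B3LYP-D3(BJ)/def2-SVP. The transition state is central in both members.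

The bond to ask about is S6-C2, the one that breaks, along with the sulfur at its end. How far has this bond gone in each member, and what charge does S6 carry? In the calculation, the two members are about the same in the share of its change in bond order that S6-C2 has made and the charge on S6, all at the transition state.

The group on C3 stands next to C2, the other end of the breaking bond. What charge does C2 carry at the saddle point? The charge on C2 at the transition state of the 4-methoxyphenyl member, -0.02 e, is more positive than that at the transition state of the trimethylsiloxy member, -0.05 e.

Where does the step end? Each member arrives at its open chain, with C1 double-bonded to S6. For these two end points, the calculation has that the reaction energy in electronic energy between the reactant and the product, each at its lowest located minimum at ωB97M-V/def2-TZVP//B3LYP-D3(BJ)/def2-SVP in the gas phase for the 4-methoxyphenyl member, -0.1 kcal/mol, is higher than that for the trimethylsiloxy member, -1.3 kcal/mol.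

What do the two barriers look like at the level of the geometries? The barrier in electronic energy above the reactant at its lowest located minimum at B3LYP-D3(BJ)/def2-SVP in the gas phase for the 4-methoxyphenyl member, 22.3 kcal/mol, and that for the trimethylsiloxy member, 22.9 kcal/mol, are about the same.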